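Which bonds have to be made and broken to turn the two molecules of `FC(F)(F)c1ccc([N:8]=[N+:5]=[N-:2])cc1.CNC(=O)[CH:1]=[CH2:9]>>CNC(=O)[C@H:1]1[N:2]=[N:5][N:8](c2ccc(C(F)(F)F)cc2)[CH2:9]1` into the product, and what barrier does this step carry?

The step drawn here, read from left to right, is a 1,3-dipolar cycloaddition of an azide to an alkene.

Two bonds have to be made: N8-C9 and N2-C1. No bond breaks as drawn. N8-N5 drops to a single bond, and C9-C1 drops to a single bond. N2-N5 is drawn as a double bond on both sides of the arrow.

The azide is a chain of three nitrogen atoms on a benzene ring. N8 is the nitrogen attached to the ring, N5 is the middle nitrogen with the formal plus charge, and N2 is the terminal nitrogen with the formal minus charge. A trifluoromethyl group stands on the ring carbon para to N8.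

The alkene has two carbon atoms with different substituents. C9 is a methylene end with two hydrogens. C1 carries one hydrogen and the carbonyl carbon of an amide, whose nitrogen bears one hydrogen and a methyl group. The new bonds therefore join N8 to the methylene end and N2 to the carbon that carries the amide.

At the saddle point the reacting atoms form a ring of five atoms, and the amide carbonyl group is s-cis to the reacting C9-C1 double bond.

The product holds a new ring closed through N2, N5, N8, C9 and C1, and it is drawn without formal charges. C1 now bears N2, C9, the amide and one hydrogen, and it is drawn as a stereocentre. C9 is a methylene group between C1 and N8, and N8 bears the aryl ring, N5 and C9.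

Counted from the separated molecules; in this class two molecules meet at the saddle point; all at B3LYP-D3(BJ)/def2-SVP in the gas phase, the geometries and harmonic frequencies too. Zero-point energy is what a molecule's vibrations keep at absolute zero; a barrier takes in its change from starting point to saddle point. This reaction's barrier: 10.1 kcal/mol in electronic energy, 11.2 kcal/mol with zero-point energy; the correction is +1.1 kcal/mol. In the 470 reactions counted for this class the median correction is +1.1 kcal/mol, four in five from +0.9 kcal/mol to +1.4 kcal/mol. What to try on a further reaction of the class: add 1.1 kcal/mol, allow a margin of 0.3 kcal/mol; at least four cases in five stayed inside that. Here: 11.2 kcal/mol by the sum, 11.2 kcal/mol by the calculation: 0.0 kcal/mol apart, inside the margin.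

How often such an estimate holds was counted on some computed cases of the class; for further cases it may hold less often.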